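In `FC(F)[C:7]#[N+:4][S-:1].C[C:5](C)=[CH:3]c1ncco1>>C[C:5]1(C)[S:1][N:4]=[C:7](C(F)F)[C@H:3]1c1ncco1`, a difluoromethyl group sits on C7, which is triply bonded to N4; N4 bears a formal positive charge and is bonded to S1, which bears a formal negative charge. In the second molecule on the left, an alkene, C5 carries two methyl groups, while C3, doubly bonded to C5, carries one hydrogen and an oxazole ring, attached through the ring carbon that lies between the ring nitrogen and the ring oxygen. As drawn, from left to right, this step is a 1,3-dipolar cycloaddition of a nitrile sulfide to an alkene. The right side holds one molecule, a five-membered ring made up of C5, S1, N4, C7 and C3. Two bonds are new. C7-C3 forms between the carbon of the nitrile sulfide and the alkene carbon that bears the oxazole ring. S1-C5 closes the ring and joins the sulfur end of the nitrile sulfide to the alkene carbon that bears the methyl groups. Of the two ways of pairing the ends, the drawing shows this one. No atom leaves its partner as drawn: C3-C5 drops to a single bond, and C7-N4, triple on the left, stands as a double bond in the ring. The product carries no formal charges. C3 is a stereocentre in the product, drawn with one defined configuration, and its four substituents are C5, C7, the oxazole ring and hydrogen. The geometries come from B3LYP-D3(BJ)/def2-SVP and stay the same at both levels; each reaction energy is taken between the separate, relaxed molecules of the two sides; all energies are electronic energies in the gas phase. From B3LYP-D3(BJ)/def2-SVP to ωB97M-V/def2-TZVP this step's reaction energy goes from -45.9 kcal/mol to -55.8 kcal/mol: the reaction energy shifts by -9.9 kcal/mol. In this class, with 792 steps counted, the same change of level shifts the reaction energy by -7.6 kcal/mol in the median, by -9.4 kcal/mol to -6.3 kcal/mol in eight of ten; this step is among those counted and lies under that span. For a further step in this class, take 7.6 kcal/mol off its reaction energy at B3LYP-D3(BJ)/def2-SVP to estimate the one at ωB97M-V/def2-TZVP; 1.8 kcal/mol is the margin (how far that span reaches from its median); it is the shift's spread that the margin measures: how near either level comes to the true value is another matter. On this step: -45.9 kcal/mol less 7.6 kcal/mol gives -53.5 kcal/mol, where ωB97M-V/def2-TZVP gives -55.8 kcal/mol; the two values lie 2.3 kcal/mol apart, outside the margin.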